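`Br[C:2]([CH:3]=[CH2:5])=[CH2:7].c1ccc(CC[CH:4]=[O:8])cc1`

The bonds to write up are C7-C4 and C5-O8, in `Br[C:2]([CH:3]=[CH2:5])=[CH2:7].c1ccc(CC[CH:4]=[O:8])cc1>>Br[C:2]1=[CH:3][CH2:5][O:8][C@H:4](CCc2ccccc2)[CH2:7]1`, and both of them form. Nothing on the drawing breaks outright, yet the double bonds have to move: C7-C2 and C3-C5 drop to single bonds, C4-O8 drops to a single bond, and C2-C3 rises to a double bond. Following the atoms round, we get a ring of six: C2, C3, C5, O8, C4, C7. The bromine stays on C2.

Now the change. The reactant holding C4 and O8 in the benzyl member is `[O:8]=[CH:4]CCc1ccccc1`; in the 4-fluorophenyl member it is `[O:8]=[CH:4]Cc1ccc(F)cc1`, and the partner `C=CC(=C)Br` stays as it was. Both carry a methylene on C4. On that methylene stands a benzyl group in one member and a 4-fluorophenyl group in the other. That leaves one methylene between the varied group and C4: the group stands on no atom that gains a bond, but on a neighbour of one.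

Does a change out there reach the barrier at all? Does it reach C7-C4, the bond made at C4? Does it reach C5-O8, at the other end of the new ring? Which way, and by how much?

For the energies, the level is ωB97M-V/def2-TZVP//B3LYP-D3(BJ)/def2-SVP in the gas phase, the energies are given in electronic energy and a barrier is counted from the separated molecules, unless something else is named. The members are compared by their exo transition states, and the endo ones are left out. Side by side, from the benzyl member to the 4-fluorophenyl member the barrier in electronic energy above the separated molecules at ωB97M-V/def2-TZVP//B3LYP-D3(BJ)/def2-SVP in the gas phase goes down by 3.4 kcal/mol, from 26.9 kcal/mol to 23.5 kcal/mol.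

Now we draw each saddle point and put the distances on it. C4 carries the changed chain. The bond to ask about next is C7-C4. How long is it in each member? C7-C4 at the transition state of the benzyl member, 2.08 Å, is longer than that bond at the transition state of the 4-fluorophenyl member, 2.03 Å.

Then we walk round the ring to the other new bond. C5-O8 closes on the oxygen at the other end of C4-O8. And its length? C5-O8 at the transition state of the 4-fluorophenyl member, 2.07 Å, is longer than that bond at the transition state of the benzyl member, 2.02 Å.

We turn from lengths to bond orders, where bond orders are Wiberg bond orders in the IAO basis, at B3LYP-D3(BJ)/def2-SVP. What share of its change has each new bond made at the saddle point? The two members are about the same in the share of its change in bond order that C7-C4 has made and the share of its change in bond order that C5-O8 has made, all at the transition state. And where on the path do the saddle points stand? The transition state is central in both members.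

We follow the path on to the closed ring at the end of the step. What energy separates the two sides? The reaction energy in electronic energy between the separate, relaxed molecules of the two sides at ωB97M-V/def2-TZVP//B3LYP-D3(BJ)/def2-SVP in the gas phase for the benzyl member, -30.0 kcal/mol, and that for the 4-fluorophenyl member, -29.7 kcal/mol, are about the same.

Last, the two barriers once more, at the level of the geometries. The barrier in electronic energy above the separated molecules at B3LYP-D3(BJ)/def2-SVP in the gas phase for the 4-fluorophenyl member, 17.2 kcal/mol, is lower than that for the benzyl member, 21.2 kcal/mol.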